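`CC[C:5]#[N+:7][O-:1].O=C1C=CC(=O)[CH:8]=[C:4]1Cl`

On C5 of `CC[C:5]#[N+:7][O-:1]` sits an ethyl group. C5 is triply bonded to N7, which bears a formal positive charge, and N7 is singly bonded to O1, which bears a formal negative charge; the molecule is propionitrile oxide. The partner, `O=C1C=CC(=O)[C:4](Cl)=[CH:8]1`, is a para-quinone with one chlorine: a ring of six carbons with two carbonyl groups opposite each other and two ring double bonds. One of these double bonds has a hydrogen on each of its carbons and stays as drawn throughout. The other joins C8 and C4. C4 bears the chlorine, C8 bears a hydrogen, and each of the two is bonded to a carbonyl carbon of its own.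

In the reaction `CC[C:5]#[N+:7][O-:1].O=C1C=CC(=O)[CH:8]=[C:4]1Cl>>CC[C:5]1=[N:7][O:1][C@@H:8]2C(=O)C=CC(=O)[C@:4]12Cl`, C5-C4 forms and O1-C8 forms in the same step, so the ethyl-bearing carbon of the one molecule ends up on the chlorine-bearing carbon of the other. C5-N7 drops to a double bond and C4-C8 drops to a single bond, and N7 and O1 lose their formal charges. The product, `CC[C:5]1=[N:7][O:1][C@@H:8]2C(=O)C=CC(=O)[C@:4]12Cl`, has a new ring of five atoms, C5, N7, O1, C8 and C4, which shares the bond between C4 and C8 with the six-membered ring. The ethyl group ends up on C5, the ring carbon doubly bonded to N7, and O1 links N7 to C8. The chlorine ends up on C4 and the hydrogen on C8, the two carbons shared by both rings, and C4 carries no hydrogen. Each of these two carbons remains bonded to its carbonyl carbon. Both carbonyl groups and the remaining ring double bond stay in the six-membered ring, and C8 and C4 are drawn as stereocentres.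

For this reaction's class there is a card, counted over 54 reactions that we computed ourselves; as drawn, each is a 1,3-dipolar cycloaddition of a nitrile oxide to an alkene, and each has a path that joins its two ends; all of them pair a nitrile oxide with a doubly activated cyclic alkene; this reaction, of which the same holds, is not among them. A barrier counts from the separated molecules; all energies are electronic, at ωB97M-V/def2-TZVP//B3LYP-D3(BJ)/def2-SVP in the gas phase. On the card the middle eight tenths of the barriers run from 5.1 kcal/mol to 12.6 kcal/mol, around a median of 7.4 kcal/mol: that median is the estimate for this reaction. With each member left out in turn, the median of the others misses its barrier by 2.3 kcal/mol on the mean and comes within two kcal/mol for 56% of them. Computed for this reaction itself, the barrier is 9.5 kcal/mol. This barrier lies inside the span in which eight of ten of the card's barriers lie. At 2.1 kcal/mol too low, the estimate's miss is about as large as the card's mean error of 2.3 kcal/mol. At the saddle point, C5-C4 measures 2.11 Å to 2.24 Å in eight of ten of the card's reactions; the estimate, their median, is 2.16 Å, the calculated length 2.12 Å, 0.04 Å apart; O1-C8 measures 2.20 Å to 2.38 Å in eight of ten of the card's reactions; the estimate, their median, is 2.29 Å, the calculated length 2.15 Å, 0.14 Å apart. The estimate makes O1-C8 the longer of the two forming bonds; in the calculation they are equally long to within 0.03 Å. Judged by how far the bond changes have come, the transition state is early.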